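What has to be known at the outset is what the drawing holds: `COc1cccc(-[c:2]2[n:1][s:8][c:3](=O)[o:5]2)c1>>COc1cccc([C:2]#[N+:1][S-:8])c1.O=[C:3]=[O:5]`. The step drawn here, read from left to right, is a loss of carbon dioxide from a 1,3,4-oxathiazol-2-one to a nitrile sulfide.

The forecaster reasoned that a step with no bond forming would pay its barrier by breaking two ring bonds. It reasoned that the strengthening carbon-nitrogen bond and the carbonyl group at C3 should repay part of that cost. The aryl group on C2 should ease the climb somewhat through conjugation with the developing triple bond. The forecaster judged the height of the barrier from that balance.

The two ring bonds were expected to differ. The sulfur-carbon bond to the carbonyl carbon should be the softer, longer and weaker one, and it should stand further along at the transition state. The forecaster expected the carbon-oxygen bond at C2 to lag because breaking it would be what finally freed carbon dioxide. The forecaster reasoned that carbon dioxide was a very stable product but that the nitrile sulfide was a high-energy dipole. The forecaster concluded that the transition state should be central, roughly midway along the path. Both bonds should be stretched there but should still be unsevered.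

What can be checked on the drawing alone? C2 bears the aryl ring with its meta methoxy group and is joined to N1 and O5. C3 carries the exocyclic oxygen and is joined to S8 and O5. Carbon dioxide leaves with C3 and O5, so C2-O5 and S8-C3 both break. The product is drawn with a triple bond between C2 and N1, a formal positive charge on N1 and a formal negative charge on S8.

Everything else has to come from the calculation. How long is the carbon-oxygen bond at each point that matters? The optimised structures have a C2-O5 distance of 1.37 Å at the reactant end of the path and a C2-O5 distance of 2.06 Å at the transition state. The forecast of 1.85 Å for C2-O5 was 0.21 Å too short.

And the bond on the sulfur side? The same structures show an S8-C3 distance of 1.79 Å at the reactant end of the path and an S8-C3 distance of 2.17 Å at the transition state. The forecast of 2.35 Å for S8-C3 was 0.18 Å too long.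

Lengths carry no cost, so the energies have to be asked for next. Their terms need fixing: unless something else is named, an energy here is an electronic energy at M06-2X/def2-TZVP on geometries from B3LYP-D3(BJ)/def2-SVP in the gas phase, and a barrier is counted from the minimum at the reactant end of the path. What separates the reactant from the products? Next comes a reaction energy of 12.8 kcal/mol in electronic energy between the minima at the two ends of the path at M06-2X/def2-TZVP//B3LYP-D3(BJ)/def2-SVP in the gas phase.

How high is the saddle point between those ends, and how much hangs on the method chosen? Keeping the structures of the saddle point and of the minima on both sides as B3LYP-D3(BJ)/def2-SVP gave them, the barrier in electronic energy above the minimum at the reactant end of the path in the gas phase is 33.1 kcal/mol at B3LYP-D3(BJ)/def2-SVP, 39.2 kcal/mol at PBE0-D3(BJ)/def2-SVP, 37.2 kcal/mol at ωB97X-D/6-311+G(d,p), 39.7 kcal/mol at ωB97X-D/def2-SVP and 39.6 kcal/mol at M06-2X/def2-TZVP. The blind forecast of 33.0 kcal/mol for the barrier in electronic energy above the minimum at the reactant end of the path at M06-2X/def2-TZVP//B3LYP-D3(BJ)/def2-SVP in the gas phase was 6.6 kcal/mol too low.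

A sceptic will also ask what a surrounding continuum does to that climb. Going from the gas phase to the SMD (solvation model based on density) continuum model of toluene at B3LYP-D3(BJ)/def2-SVP, in electronic energy, moves the barrier, counted from the reactant at its lowest located minimum, by 0.8 kcal/mol, which counts as about the same. Going from the gas phase to the SMD (solvation model based on density) continuum model of acetonitrile at B3LYP-D3(BJ)/def2-SVP, in electronic energy, lowers the barrier, counted from the reactant at its lowest located minimum, by 1.3 kcal/mol.

Distances leave one question open: how much of each bond remains? The terms come here: by bond order is meant the Wiberg bond order in the IAO basis, by charge the IAO charge, at B3LYP-D3(BJ)/def2-SVP. The calculation finds a C2-O5 bond order of 0.27 at the transition state and an S8-C3 bond order of 0.54. Beside them stand a C2-N1 bond order of 2.23 and a C3-O5 bond order of 1.54.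

What do the atoms of the breaking bonds carry? On the oxygen side the calculation places O5 with a charge of -0.30 e at the reactant end of the path and O5 with a charge of -0.44 e at the transition state. On the sulfur side it places S8 with a charge of 0.35 e at the reactant end of the path and S8 with a charge of 0.12 e at the transition state.

What is the sequence along the path? Along the path the bonds change in one stage, and along the path C2-O5 changes before S8-C3. At the transition state, S8-C3 is less advanced than C2-O5.

How far has each breaking bond travelled toward the products? C2-O5 has covered 74% of the way to its product bond order at the transition state. S8-C3 has covered 48% of the way to its product bond order. The blind forecast that S8-C3 would stand further along than C2-O5 does not hold. On average the two breaking bonds stand at 61% of their change in bond order.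

Which end of the path, then, does the saddle point stand nearer? The blind forecast that the transition state would be central does not hold: this is a late transition state.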